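A forecaster could see the two structures of this step, the bonds that change, the level and the medium. It could see no number of the calculation, neither an energy nor a length nor a charge. Drawn with labels, the step is `FC(F)(F)c1cccc(/[CH:7]=[CH:8]/[CH2:4][S:2][C:3]#[N:5])c1>>FC(F)(F)c1cccc([C@@H:7]([N:5]=[C:3]=[S:2])[CH:8]=[CH2:4])c1`. The step drawn here, read from left to right, is a [3,3]-sigmatropic rearrangement of an allylic cyanate or thiocyanate to an isocyanate or isothiocyanate.

The drawing gives the following. In the reactant S2 carries two carbons: C3 of the cyano group and C4 at the end of the allylic chain. The chain runs C4, C8, C7, with the double bond between C8 and C7, and C7 carries the aryl ring with its trifluoromethyl group. N5-C7 forms and S2-C4 breaks in the same step. C8-C7 drops to a single bond, and C4-C8 rises to a double bond. At the other end C3-S2 rises to a double bond, and N5-C3 goes from triple to double. The reacting atoms S2, C3, N5, C7, C8 and C4 form a ring of six atoms at the transition state.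

The forecaster reasoned that a new bond from nitrogen to a benzylic carbon would come with some charge separation. It argued that the departing sulfur end should take on anionic character, and that the allylic fragment should take on cationic character spread over the ring. The forecaster thought that the trifluoromethyl group would slightly oppose that stabilization. The forecaster judged that the benzylic and conjugated character would still keep the barrier in check. From these points the forecaster inferred one figure for the barrier. For the geometry, the forecaster pictured both partial bonds as stretched. It expected the bond to the large, soft sulfur atom to be the longer of the two. The forecaster assumed that the product would be favoured, and it reasoned that the breaking bond would be only mildly elongated while the forming bond stayed long. The forecaster concluded that the transition state would lie on the reactant side, and that it would be early.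

What has to be known now? Does the path pass through one saddle point, or through several? The path has a single stage. The saddle point has a single imaginary frequency of 226i cm-1.

How high is that saddle point? Energies are given in electronic energy at ωB97M-V/def2-TZVP//B3LYP-D3(BJ)/def2-SVP in the gas phase and a barrier is counted from the minimum at the reactant end of the path, unless something else is named. The calculation gives a barrier that comes to 26.6 kcal/mol above the minimum at the reactant end of the path, in electronic energy at ωB97M-V/def2-TZVP//B3LYP-D3(BJ)/def2-SVP in the gas phase. The blind forecast of 25.0 kcal/mol for the barrier in electronic energy above the minimum at the reactant end of the path at ωB97M-V/def2-TZVP//B3LYP-D3(BJ)/def2-SVP in the gas phase proved 1.6 kcal/mol too low, which counts as a hit.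

Then the geometry, one bond at a time. The path ends with an N5-C7 distance of 1.44 Å at the product end of the path. How close have N5 and C7 come at the saddle point? The optimised structure has an N5-C7 distance of 2.11 Å at the transition state. The forecast of 2.20 Å for N5-C7 proved 0.09 Å too long, which counts as a hit.

The path starts from an S2-C4 distance of 1.88 Å at the reactant end of the path. What has become of that bond at the saddle point? The computed structure there has an S2-C4 distance of 2.79 Å at the transition state. The forecast of 2.50 Å for S2-C4 proved 0.29 Å too short.

Which motion carries the molecule across? Of the stretching of the two forming and breaking bonds in the imaginary mode, N5-C7 makes up 70%.

One question is left, and it needs a measure besides length. Bond orders are Wiberg bond orders in the IAO basis and charges are IAO charges, at B3LYP-D3(BJ)/def2-SVP. The allylic chain has C4-C8 with a bond order of 1.65 at the transition state and C8-C7 with a bond order of 1.30. The other end of the ring has C3-S2 with a bond order of 1.57 and N5-C3 with a bond order of 2.35. The two bonds that form and break come out with N5-C7 with a bond order of 0.32 and S2-C4 with a bond order of 0.21. How far has each of them come? N5-C7 stands at 33% of its change in bond order, and S2-C4 stands at 77% of its change in bond order. At the transition state, S2-C4 is further along than N5-C7. On average the two forming and breaking bonds stand at 55% of their change in bond order at the transition state. The blind forecast that the transition state would be early does not hold: the saddle point is central.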